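At the reactant end of the path stands a single molecule, and this case is best discussed from its drawing, with the reacting atoms labelled: `COC(=O)CC1(C)C[C:8](=[O+:1][O-:7])C1`. The molecule holds a four-membered carbon ring. C8 is one atom of that ring. Across the ring from it lies a quaternary carbon that carries a methyl group and a side chain, a methylene group joined to an ester group. C8 is doubly bonded to O1, which bears a formal positive charge, and O1 is singly bonded to O7, which bears a formal negative charge.

The whole step is drawn as `COC(=O)CC1(C)C[C:8](=[O+:1][O-:7])C1>>COC(=O)CC1(C)C[C:8]2(C1)[O:1][O:7]2`. The step drawn here, read from left to right, is a closure of a carbonyl oxide to a dioxirane.

The drawing can be read directly. C8-O7 forms, and O7 is then attached to C8 as well as to O1. C8-O1 drops to a single bond. The structure on the right carries a three-membered ring of one carbon and two oxygens, and its formal charges are gone. The four-membered ring, the methyl group and the side chain are drawn alike on both sides, and C8 belongs to both rings on the right.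

The drawing leaves open the place of the transition state on the path and the height of the barrier. The setting, unless another is named: electronic energy, B3LYP-D3(BJ)/def2-SVP, the gas phase, with a barrier measured from the minimum at the reactant end of the path. By bond order is meant the Wiberg bond order in the IAO basis.

The bond to look at is C8-O7. In the calculation, at 2% of the stretch of the path in which the bonds change, the electronic energy at B3LYP-D3(BJ)/def2-SVP in the gas phase is 20.5 kcal/mol above the minimum at the reactant end of the path, with C8-O7 at 2.03 Å (bond order 0.31).

Where does the transition state lie? The transition state comes at 9% of the stretch of the path in which the bonds change. How high does it stand? The calculation gives a barrier that comes to 20.8 kcal/mol in electronic energy above the minimum at the reactant end of the path at B3LYP-D3(BJ)/def2-SVP in the gas phase. Beside it stands a barrier that comes to 17.8 kcal/mol in electronic energy above the minimum at the reactant end of the path at ωB97M-V/def2-TZVP//B3LYP-D3(BJ)/def2-SVP in the gas phase.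

How far has the bond change come at that saddle point? Judged by how far the bond change has come at the transition state, 14% (under 40% early, over 60% late), the transition state is early; the per cent of the stretch says where it lies on the way, which is another measure. The path has a single stage.

At what point of the stretch has C8-O7 reached the midpoint of its change? C8-O7 has made half of its change by 41% of the stretch of the path in which the bonds change.

The atoms to look at now are again C8 and O7. At 100% of the stretch of the path in which the bonds change, the electronic energy at B3LYP-D3(BJ)/def2-SVP in the gas phase is 8.1 kcal/mol below the minimum at the reactant end of the path, with C8-O7 at 1.46 Å (bond order 0.90). From the point at 100% of that stretch the energy has 11.5 kcal/mol yet to fall to the minimum at the product end of the path. The step has a reaction energy of -19.6 kcal/mol in electronic energy between the minima at the two ends of the path at B3LYP-D3(BJ)/def2-SVP in the gas phase.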